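`C/[CH:3]=[CH:9]/[CH:1]=[CH:2]/C#N.N#C[C:5]#[CH:8]>>C[C@H:3]1[CH:9]=[CH:1][C@@H:2](C#N)[CH:8]=[C:5]1C#N`

`CO/[CH:2]=[CH:1]/[CH:9]=[CH:3]/C.N#C[C:5]#[CH:8]>>CO[C@@H:2]1[CH:1]=[CH:9][C@H:3](C)[C:5](C#N)=[CH:8]1`

The two reactions shown share their class: either one, taken from left to right as drawn, is a Diels-Alder reaction with an alkyne as the dienophile.

The cyano member and the methoxy member differ in one group on C2: a cyano group in the cyano member, and a methoxy group, bonded through its oxygen, in the methoxy member. On the left-hand side of each reaction stand two molecules. One is a diene, a chain of the four carbons C3, C9, C1 and C2 with double bonds C3-C9 and C1-C2, a methyl group on C3 and the varied group on C2. The other is the alkyne of both members, with a triple bond C5-C8, a cyano group on C5 and a hydrogen on C8. On the right-hand side stands one molecule, a six-membered ring of C3, C9, C1, C2, C8 and C5. This ring has two bonds that the left-hand side lacks, C3-C5 and C2-C8. No link between two atoms is gone. C3-C9 and C1-C2 drop to single bonds, C9-C1 rises to a double bond, and C5-C8 drops to a double bond. The varied group stands on C2 on both sides, directly on an atom whose bonds change: on the left-hand side on a chain end, on the right-hand side on a ring carbon bonded to C1 and C8.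

A difference of 1.0 kcal/mol or less is too close to call; above that, the lower reaction energy is the more negative or less positive one; one definition serves both members: right-hand side less left-hand side, taken between the separate, relaxed molecules of the two sides; the four reaction energies are computed at B3LYP-D3(BJ)/def2-SVP for the gas phase; the same structures, optimised at B3LYP-D3(BJ)/def2-SVP, are used for both kinds of energy, and the harmonic frequencies come from that level; each free energy is that of ideal gases at 1 atm and 298.15 K; a product that is one molecule has less free motion than the two reactants had, and only the free energy counts that loss of entropy.

The cyano member's reaction energy in electronic energy amounts to -56.6 kcal/mol, the methoxy member's to -59.1 kcal/mol; the difference comes to 2.5 kcal/mol, and the lower value belongs to the methoxy member.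

The cyano member has a reaction energy of -39.6 kcal/mol in free energy, the methoxy member one of -42.4 kcal/mol; the two differ by 2.8 kcal/mol, with the methoxy member the lower.

The methoxy member's reaction energy less the cyano member's equals the energy of an exchange on paper, in which the methoxy member's reaction runs forwards and the cyano member's backwards.

From electronic energy to free energy, +17.0 kcal/mol is the shift of the cyano member's reaction energy and +16.7 kcal/mol that of the methoxy member's; the difference was -2.5 kcal/mol and becomes -2.8 kcal/mol: a change of 0.3 kcal/mol.

Within the class (112 counted pairs from 157 reactions), 0.4 kcal/mol is the median size of a difference's change, 16.8 kcal/mol that of a reaction energy's shift; in eight pairs out of ten the change is 0.7 kcal/mol or less; for the 92 pairs that can be ranked in electronic energy, the ranking in free energy is the same in 90, reversed in none and too close to call in 2; the pairs counted for the class include this pair.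

On a further pair from this class, no correction is applied: the difference in electronic energy is taken over in free energy, and eight times out of ten that misses by 0.7 kcal/mol or less; the lower member stays the lower in 90 of 92 pairs that can be ranked; for a single reaction energy the median shift is 16.8 kcal/mol: at least twice a difference's 0.4 kcal/mol; what is measured is the change of the kind of energy, not the error of the harmonic treatment.

In this pair the difference changes by 0.3 kcal/mol, within the rule's 0.7 kcal/mol; the methoxy member stays the lower member, in electronic energy and in free energy.

How often such an estimate holds was counted on some computed cases of the class; for further cases it may hold less often.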